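What has to happen to the bonds in `C[N+:9](C(O)O)([O-:3])[CH3:8]>>C[N:9](C(O)O)[O:3][CH3:8]`, and what does the calculation give for its barrier?

C8-O3 has to form and C8-N9 has to break. A carbon-oxygen bond forms and a carbon-nitrogen bond breaks: this step and the other members of its class, steps that start from one molecule, taken from a public data set and computed anew, share this pattern of bonds. Membership goes by the changing bonds and by which of them share an atom, not by what else the molecule bears; the largest member has 10 non-hydrogen atoms.

Start from the reactant as drawn, a single neutral molecule, an amine oxide. N9 bears a formal positive charge and has four neighbours: O3, the methyl carbon C8, a second methyl group, and a carbon carrying two hydroxyl groups and one hydrogen. O3 is bonded to N9 alone and bears a formal negative charge. C8 has three hydrogens, and N9 is its one neighbour beyond them. The two changing bonds share C8, and their far ends, O3 and N9, are directly bonded to each other. Both sides of the reaction have the same atoms, so the product is an isomer of the reactant. What is new in the product is a methoxy group on nitrogen: O3 now bears C8 as well as N9, C8 has O3 as its one neighbour beyond the hydrogens, N9 has three neighbours, and neither O3 nor N9 carries a formal charge.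

The two barriers are taken from the minimum at the reactant end of the path; one level serves throughout, B3LYP-D3(BJ)/def2-SVP in the gas phase, for geometries and harmonic frequencies too; in this class one molecule passes through the saddle point. The energy that vibrations keep at absolute zero, the zero-point energy, differs between starting point and saddle point: that difference is added to the electronic barrier. This step's barrier is 58.0 kcal/mol in electronic energy and 56.0 kcal/mol with zero-point energy: a correction of -2.0 kcal/mol. 137 of this class's steps give a median correction of -2.1 kcal/mol; their middle four fifths span -2.7 kcal/mol to -0.9 kcal/mol; the step told here lies inside that range. With only the electronic barrier of a further step in hand: take off 2.1 kcal/mol, keep 1.2 kcal/mol as margin; at least four of five counted steps lay inside. Here: 58.0 kcal/mol less 2.1 kcal/mol leaves 55.9 kcal/mol, against 56.0 kcal/mol computed: 0.1 kcal/mol apart, inside the margin.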